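`CC(C)(C)O/[CH:8]=[CH:3]/[O:9][CH2:4][CH:7]=[CH2:5]`

A tert-butoxy group sits on C8 and an allyloxy group on C3 in the reaction `CC(C)(C)O/[CH:8]=[CH:3]/[O:9][CH2:4][CH:7]=[CH2:5]>>CC(C)(C)O[C@H:8]([CH2:5][CH:7]=[CH2:4])[CH:3]=[O:9]`. C8 and C3 are the two carbons of an alkene, and each of them carries one hydrogen. O9 links C3 to the methylene carbon C4. C4 is bonded to C7, and C7 carries a double bond to the terminal methylene carbon C5. The chain C8, C3, O9, C4, C7, C5 therefore contains six atoms, with a carbon-carbon double bond at each end and the single bond O9-C4 at its centre.

Setting the two sides of the reaction against each other gives the changes in bonding. The new bond C8-C5 forms, joining the two ends of the chain. The O9-C4 bond breaks, and this is the one bond that is lost. C3-O9 rises to a double bond, so C3 turns into the carbonyl carbon of an aldehyde. C8-C3 drops to a single bond. In the three-carbon unit, C4-C7 rises to a double bond and C7-C5 drops to a single bond. The allyl group thus changes its point of attachment: it is bound through C4 to oxygen in the reactant and through C5 to carbon in the product, where C4 is the terminal methylene carbon of the alkene. C8 keeps its tert-butoxy group and its hydrogen, and as drawn in the product it is a stereocentre bearing four different groups. In the calculation, the reacting atoms at the saddle point form a ring of six atoms with a boat shape.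

Each number in a solvent rests on single points at the gas-phase geometries, in electronic energy at B3LYP-D3(BJ)/def2-SVP, and is set against the gas phase; the barrier is counted from the minimum at the reactant end of the path; up to 0.5 kcal/mol counts as about the same. The calculation gives this step a barrier of 26.3 kcal/mol in the gas phase. In acetonitrile the conductor-like model lowers the barrier by 1.9 kcal/mol and SMD lowers it by 1.8 kcal/mol. In toluene the conductor-like model lowers the barrier by 1.0 kcal/mol and SMD lowers it by 1.0 kcal/mol. In the conductor-like model the barrier comes out 0.9 kcal/mol lower in acetonitrile than in toluene. By charge is meant the IAO charge. The labelled atoms are C8, C3, O9, C4, C7 and C5, the atoms of the chain as drawn, and at them C8-C5 forms, O9-C4 breaks, C3-O9 and C4-C7 rise to double bonds, and C8-C3 and C7-C5 drop to single bonds. At the transition state the labelled atoms bear 0.30 e more charge, signs aside, than at the reactant end of the path. In every 100 steps computed alike whose labelled atoms bear over 0.10 e more charge, signs aside, at the transition state, acetonitrile in the conductor-like model lowers the barrier in 64, raises it in 16 and leaves it about the same in 20: this step belongs to the 64 with the lower barrier; in SMD acetonitrile lowers this step's barrier.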